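Start with what the forecaster could see, and what it could not. It saw two drawn molecules, the drawn product and the list of bonds that change. It saw no energy, no length and no bond order. You are in the same position for the next few minutes, so look at the drawings with me.

Partner A is `C[CH2:7][CH:3]=O`, which bears C3 and C7, and partner B is `C/[CH:6]=[CH:8]/N`, which bears C6 and C8. The whole change reads `C/[CH:6]=[CH:8]/N.C[CH2:7][CH:3]=O>>C[C@H:6]([C@@H:8](N)[CH:3]=O)[CH2:7]C`. What has to happen? C7-C3 breaks inside the aldehyde. C7-C6 forms. C3-C8 forms. The bond C8-C6 drops to a single bond. The reacting atoms C3, C7, C6 and C8 make a ring of four atoms at the transition state.

Now the forecast. The forecaster reasoned that a strong carbon-carbon single bond would have to be largely broken before the two new bonds could give anything back. It reasoned that the orbitals of such a four-centre addition would work against it. It also thought that the step would release some energy, but that this would do little for the climb. From this it expected a very high barrier.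

Which new bond would be further on? The forecaster argued that the amino group would make C6 the electron-rich end of the double bond, and that C8 could carry positive character with help from the nitrogen lone pair. It pictured the ethyl fragment at C7 moving with cation-like character toward C6. The formyl fragment at C3 was thought to carry anion-like character toward C8. On this reasoning C7-C6 should be the shorter of the two new contacts at the saddle point, and C3-C8 should be the longer one. As for the place of the saddle point on the path, the forecaster judged that a stretched breaking bond and still long forming bonds would put it midway.

Now you may open the calculation, and geometry comes before energy. How long is the contact between the ethyl carbon and the methyl-bearing carbon? The optimised saddle point has C7-C6 at 2.50 Å at the transition state. On this length, the forecast of 2.10 Å for C7-C6 is 0.40 Å shorter than the calculated value. And the other new contact? There the same structure shows C3-C8 at 1.64 Å. The forecast of 2.30 Å for C3-C8 is 0.66 Å longer than the calculated value. The forecast that C7-C6 would be the shorter of the two new contacts does not hold: C3-C8 is the shorter one. The bond that has to go is found as C7-C3 at 2.03 Å.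

Lengths are one way of asking how far a bond has come, and bond orders are another. A word on terms: by bond order is meant the Wiberg bond order in the IAO basis, by charge the IAO charge, at B3LYP-D3(BJ)/def2-SVP. Take the three bonds in turn. C7-C6 has made 24% of its change in bond order at the transition state. C3-C8 has made 75% of its change in bond order. C7-C3 has made 51% of its change in bond order. In addition, on average the three forming and breaking bonds stand at 50% of their change in bond order. Where does that put the saddle point on the path? The blind forecast that the transition state would be central holds: the transition state is central.

What remains is the height of the climb. You need the convention before the number: barriers are counted from the separated molecules; unless something else is named they are given in electronic energy, in the gas phase, at ωB97M-V/def2-TZVP//B3LYP-D3(BJ)/def2-SVP. Two molecules enter this step, and one four-membered arrangement of reacting atoms stands between them and the product. For that crossing the calculation finds a barrier of 70.5 kcal/mol in electronic energy above the separated molecules at ωB97M-V/def2-TZVP//B3LYP-D3(BJ)/def2-SVP in the gas phase. Regarding the height, the blind forecast of 70.0 kcal/mol for the barrier in electronic energy above the separated molecules at ωB97M-V/def2-TZVP//B3LYP-D3(BJ)/def2-SVP in the gas phase lies 0.5 kcal/mol under the calculated value and counts as a hit.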